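Let us put the step on the board: `CS(=O)(=O)[C:5](C)=[CH2:8].FC(F)(F)[C:9](=[O:3])[O:2][OH:7]>>CS(=O)(=O)[C@@:5]1(C)[CH2:8][O:7]1.FC(F)(F)[C:9]([OH:3])=[O:2]`.

C8-O7 and C5-O7 have to form, and H7-O3 as well, while O7-H7 and O7-O2 have to break. On the right-hand side O7 is bonded to C5 and C8 and to nothing else, and the former H7 is bonded to O3. In the drawn structures C8-C5 drops to a single bond, O2-C9 rises to a double bond and C9-O3 drops to a single bond. C5 carries the methylsulfonyl group and a methyl group, C8 is the methylene end, and C9 carries the trifluoromethyl group. C5, C8 and O7 form a three-membered ring in `C[C@]1(S(C)(=O)=O)CO1`, and `O=C(O)C(F)(F)F` is the acid that remains.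

The step drawn here, read from left to right, is an epoxidation of an alkene by a peracid (the Prilezhaev reaction).

We have a saddle point for this step, found in the gas phase at B3LYP-D3(BJ)/def2-SVP, and the minima on both sides were optimised there too. Every other level on our board is a single point on those geometries. What barrier does each level give for this saddle point? What reaction energy goes with it? And how far apart do the levels put the barrier?

We fix the convention now: energies are given in electronic energy at B3LYP-D3(BJ)/def2-SVP in the gas phase, unless something else is named, and a barrier is counted from the separated molecules.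

For the saddle point itself the calculation gives a barrier in electronic energy above the separated molecules at B3LYP-D3(BJ)/def2-SVP in the gas phase that comes to 8.2 kcal/mol. The step as a whole comes with a reaction energy in electronic energy between the separate, relaxed molecules of the two sides at B3LYP-D3(BJ)/def2-SVP in the gas phase that comes to -52.2 kcal/mol.

For the saddle point we now write down a barrier in electronic energy above the separated molecules at B3LYP/def2-SVP//B3LYP-D3(BJ)/def2-SVP in the gas phase that comes to 13.7 kcal/mol. Beside it goes a reaction energy in electronic energy between the separate, relaxed molecules of the two sides at B3LYP/def2-SVP//B3LYP-D3(BJ)/def2-SVP in the gas phase that comes to -52.1 kcal/mol. Going from B3LYP-D3(BJ)/def2-SVP to B3LYP/def2-SVP//B3LYP-D3(BJ)/def2-SVP, in electronic energy in the gas phase, raises the barrier, counted from the separated molecules, by 5.5 kcal/mol.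

The last entry for the saddle point is a barrier in electronic energy above the separated molecules at ωB97X-D/def2-TZVP//B3LYP-D3(BJ)/def2-SVP in the gas phase that comes to 20.6 kcal/mol. For the whole step we note a reaction energy in electronic energy between the separate, relaxed molecules of the two sides at ωB97X-D/def2-TZVP//B3LYP-D3(BJ)/def2-SVP in the gas phase that comes to -53.8 kcal/mol. Going from B3LYP-D3(BJ)/def2-SVP to ωB97X-D/def2-TZVP//B3LYP-D3(BJ)/def2-SVP, in electronic energy in the gas phase, raises the barrier, counted from the separated molecules, by 12.4 kcal/mol.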